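The question is what the step `C[C@H:8]1C[N:2]1[CH2:1]C#N>>C[C:8]1=[N+:2]([CH-:1]C#N)C1.[H][H]` does to its bonds, how far its barrier is corrected between two kinds of energy, and what margin to keep for a further step of its class. H8-H1 has to be made, and C1-H1 and C8-H8 have to be broken. A hydrogen-hydrogen bond forms, two carbon-hydrogen bonds break and a carbon-nitrogen single bond becomes a double bond: this step and the other members of its class, steps that start from one molecule, taken from two public data sets and computed anew, share this pattern of bonds. The class takes in which changing bonds share an atom and leaves out all else in a structure; in size the members go up to 7 non-hydrogen atoms. The reactant `C[C@H:8]1C[N:2]1[CH2:1]C#N` is an aziridine, a three-membered ring of N2, C8 and a methylene carbon that carries no label. C8 is a stereocentre and bears a methyl group and H8. N2 bears a cyanomethyl group, whose methylene carbon C1 holds H1, a second hydrogen and the cyano group. C1 and C8 are both bonded to N2, and the two carbons that give up a hydrogen are thus neighbours of the same nitrogen. H1 and H8 end up as one molecule, `[H][H]`. In the other product, `C[C:8]1=[N+:2]([CH-:1]C#N)C1`, C8-N2 rises to a double bond inside the ring. C8 bears the methyl group and no hydrogen, and the stereocentre there is gone. N2 has a formal positive charge, while C1 has a formal negative charge, one hydrogen and the cyano group. Measured from the minimum at the reactant end of the path, the two barriers share one level, B3LYP-D3(BJ)/def2-SVP in the gas phase, which also gave geometries and harmonic frequencies; in this class one molecule passes through the saddle point. To the electronic barrier is added the change in zero-point energy, the energy that a molecule's vibrations keep even at absolute zero. This step has an electronic barrier of 74.9 kcal/mol; with zero-point energy it stands at 69.2 kcal/mol: a correction of -5.7 kcal/mol. Among 40 steps of this class the correction runs from -6.4 kcal/mol to -5.3 kcal/mol in four cases of five, with -6.0 kcal/mol as its median; the step told here lies inside that range. To estimate a further step of this class, take 6.0 kcal/mol off its electronic barrier and expect to be within 0.7 kcal/mol, as for at least four in five counted steps. On this step the rule predicts 68.9 kcal/mol, the calculation finds 69.2 kcal/mol, 0.3 kcal/mol away, inside the margin. B3LYP-D3(BJ)/def2-SVP puts this step's electronic barrier too low: on the same geometries ωB97M-V/def2-TZVP gives 85.8 kcal/mol.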